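Take a look at the reaction as drawn, and start with the groups on and next to the reacting atoms: `C/[N+:2]([CH2-:5])=[CH:6]/[C:3](C)=[O:4].C[C:9]#[C:10]CO>>C[N:2]1[CH2:5][C:10](CO)=[C:9](C)[C@H:6]1[C:3](C)=[O:4]`. The step drawn here, read from left to right, is a 1,3-dipolar cycloaddition of an azomethine ylide to an alkyne.

What do you see in the ylide, `[CH2-:5]/[N+:2](C)=[CH:6]\[C:3](C)=[O:4]`? N2 carries a formal positive charge and a methyl group. Next to it stand two reacting carbons. C5 is a methylene end with a formal negative charge. C6 is joined to N2 by a double bond, and it holds one hydrogen and an acetyl group, whose carbonyl carbon is C3 and whose oxygen is O4. And the alkyne, `C[C:9]#[C:10]CO`? Its triple bond runs between C9 and C10; C9 bears a methyl group, and C10 bears a hydroxymethyl group. Which bonds change? Two bonds form: C6-C9 and C5-C10. In the product, `C[C:3](=[O:4])[C@@H:6]1[C:9](C)=[C:10](CO)[CH2:5][N:2]1C`, C9-C10 is a double bond, the double bond at N2 is gone, and neither formal charge is left. That product has a five-membered ring of N2, C5, C10, C9 and C6, and C6 is drawn as a stereocentre.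

Every barrier is taken from the separated molecules; one level serves throughout, B3LYP-D3(BJ)/def2-SVP, and the energies are electronic; the geometries are those optimised in the gas phase, and a solvent model enters by single-point energies on them. This step has a barrier of 2.2 kcal/mol in the gas phase and one of 4.4 kcal/mol in a conductor-like polarizable continuum model of toluene; the shift with the change of medium is +2.2 kcal/mol. Across the 208 steps counted in this class, the median shift of the barrier is +1.5 kcal/mol; eight of ten lie between +1.0 kcal/mol and +1.8 kcal/mol; this step, itself counted, lies above that span. If a further step of this class is in question, the barrier in the conductor-like model of toluene is estimated as the one in the gas phase plus 1.5 kcal/mol, plus or minus 0.5 kcal/mol (so far does the span reach from its median); such a margin leaves the continuum model's own error aside. With this step's own numbers the rule reads 2.2 kcal/mol plus 1.5 kcal/mol, or 3.7 kcal/mol, and the calculation in the conductor-like model of toluene has 4.4 kcal/mol; the gap, 0.7 kcal/mol, lies outside the margin; the barrier in the gas phase, left as it is, lies 2.2 kcal/mol from the value computed in the conductor-like model of toluene.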